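A forecaster working blind would have the drawn structures and the list of changing bonds to go on, and would have no number from the calculation: no energy, no length, no bond order. The reaction as drawn is `CC[C@@H:6](C(C)C)[C:8](=O)[N:5]=[N+:4]=[N-:2]>>CC[C@@H:6](C(C)C)[N:5]=[C:8]=O.[N:4]#[N:2]`. As drawn, from left to right, this step is a Curtius rearrangement. In the reactant, C6 carries a hydrogen, an ethyl group and an isopropyl group, and it is joined to the carbonyl carbon C8. C8 in turn is joined to the nitrogen chain N5, N4, N2. In the products, C6 sits on N5, C8 is doubly bonded to both N5 and its oxygen, and N4 and N2 have left as dinitrogen. Two bonds break, C6-C8 and N5-N4, and one forms, C6-N5. C8-N5 rises to a double bond, and N4-N2 rises to a triple bond.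

The forecaster pictured one coupled event in which C6 would slide from C8 to N5 as N5-N4 stretched. The forecaster reasoned that the branched alkyl group on C6 would stabilise the partial positive character developing on the migrating carbon. That group was expected to bring the barrier somewhat below that of a simple primary or methyl migrator. The forecaster argued that the translational freedom of departing dinitrogen would also lower the free energy barrier relative to the enthalpic one. At the transition state, C6-C8 should be clearly stretched but intact. N5-N4 should be elongated in concert, and C6-N5 should still be long. The forecaster concluded that both breaking bonds would be only partly extended and the forming bond incomplete, and that the transition state would be central.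

The calculation now takes up these questions in turn, with the energy of the step coming next. Energies are given in free energy (harmonic, 1 atm) at ωB97M-V/def2-TZVP//B3LYP-D3(BJ)/def2-SVP in the gas phase, unless something else is named, and a barrier is counted from the minimum at the reactant end of the path. Passing the saddle point takes a barrier in free energy (harmonic, 1 atm) above the minimum at the reactant end of the path at ωB97M-V/def2-TZVP//B3LYP-D3(BJ)/def2-SVP in the gas phase that comes to 22.2 kcal/mol. The blind forecast of 26.0 kcal/mol for the barrier in free energy (harmonic, 1 atm) above the minimum at the reactant end of the path at ωB97M-V/def2-TZVP//B3LYP-D3(BJ)/def2-SVP in the gas phase came out 3.8 kcal/mol too high. The step as a whole comes with a reaction energy in free energy (harmonic, 1 atm) between the minima at the two ends of the path at ωB97M-V/def2-TZVP//B3LYP-D3(BJ)/def2-SVP in the gas phase that comes to -61.2 kcal/mol.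

Geometry comes next, beginning with the bond that links C6 to the carbonyl carbon. The optimised structures have a C6-C8 distance of 1.52 Å at the reactant end of the path and a C6-C8 distance of 1.60 Å at the transition state. The forecast of 1.95 Å for C6-C8 came out 0.35 Å too long. Along the nitrogen chain, the calculation has an N5-N4 distance of 1.24 Å at the reactant end of the path and an N5-N4 distance of 1.79 Å at the transition state. The forecast of 1.70 Å for N5-N4 came out 0.09 Å too short, which counts as a hit. The new bond to the migrating carbon appears with a C6-N5 distance of 2.20 Å and a C6-N5 distance of 1.45 Å at the product end of the path.

Lengths alone leave open how far each bond has travelled, so bond orders and charges come in here. The bond orders are of Wiberg's kind, in the IAO basis and the charges are IAO charges, at B3LYP-D3(BJ)/def2-SVP. The saddle point carries C6-C8 with a bond order of 0.77 at the transition state, N5-N4 with a bond order of 0.49 and C6-N5 with a bond order of 0.15. The two remaining bonds on the list stand with C8-N5 with a bond order of 1.45 and N4-N2 with a bond order of 2.86. On the nitrogen that departs with the dinitrogen unit, the calculation places a charge of 0.36 e on N4 at the reactant end of the path and a charge of 0.14 e on N4 at the transition state. Expressed as progress, N5-N4 has covered 66% of the way to its product bond order. For the bond to the carbonyl carbon, C6-C8 has covered 20% of the way to its product bond order. For the new bond, C6-N5 has covered 14% of the way to its product bond order. On average the three forming and breaking bonds stand at 34% of their change in bond order. The blind forecast that the transition state would be central does not hold: this is an early transition state.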